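In `COCc1cc[c:4]([N+:8]#[C-:9])cc1>>COCc1cc[c:4]([C:9]#[N:8])cc1`, the ring carbon C4 carries the isocyano group on the left, bound through N8 with C9 at its terminus, and the methoxymethyl group sits para to C4. N8 bears a formal positive charge and C9 a formal negative one. On the right, C4 carries C9, C9 is triply bonded to the terminal N8, and neither atom has a formal charge. As drawn, from left to right, this step is a rearrangement of an isocyanide to a nitrile. In this step C4-N8 breaks and C4-C9 forms, and the side chain appears in neither change.

The forecaster pictured the cyano unit pivoting intact, with C4 bridging N8 and C9. It reasoned that the barrier would reflect the tight bridged geometry and the cost of bending the isocyanide, and that no free aryl fragment would be involved. The methoxymethyl group was thought to be too remote to matter, so the barrier should be close to that of any simple aryl isocyanide. The forecaster reasoned that the nitrile would shed the charge separation and the weak divalent-carbon character of the isocyanide. It expected a step that releases energy, with a somewhat smaller gain for an aryl group than for alkyl groups, since conjugation should give the aryl isocyanide some stabilisation.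

What follows is electronic energy at ωB97M-V/def2-TZVP on geometries from B3LYP-D3(BJ)/def2-SVP in the gas phase wherever nothing else is named, with each barrier counted from the reactant at its lowest located minimum. For the saddle point that joins the two structures, the calculation finds a barrier in electronic energy above the reactant at its lowest located minimum at ωB97M-V/def2-TZVP//B3LYP-D3(BJ)/def2-SVP in the gas phase that comes to 37.1 kcal/mol. The blind forecast of 38.0 kcal/mol for the barrier in electronic energy above the reactant at its lowest located minimum at ωB97M-V/def2-TZVP//B3LYP-D3(BJ)/def2-SVP in the gas phase lies 0.9 kcal/mol over the calculated value and counts as a hit. The overall change from isocyanide to nitrile carries a -19.9 kcal/mol reaction energy in electronic energy between the separate, relaxed molecules of the two sides at ωB97M-V/def2-TZVP//B3LYP-D3(BJ)/def2-SVP in the gas phase. The blind forecast of -24.0 kcal/mol for the reaction energy in electronic energy between the separate, relaxed molecules of the two sides at ωB97M-V/def2-TZVP//B3LYP-D3(BJ)/def2-SVP in the gas phase lies 4.1 kcal/mol under the calculated value.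

The count of the climb can also begin at the minimum reached by following the path from the saddle point toward the reactant. That zero yields a barrier in electronic energy above the minimum at the reactant end of the path at ωB97M-V/def2-TZVP//B3LYP-D3(BJ)/def2-SVP in the gas phase that comes to 37.1 kcal/mol.

The next thing to vary is the level of theory, with the geometries held fixed. The barrier in electronic energy above the reactant at its lowest located minimum in the gas phase, always with the saddle point and the minima on both sides as optimised at B3LYP-D3(BJ)/def2-SVP, comes to 42.0 kcal/mol at B3LYP-D3(BJ)/def2-SVP, 37.4 kcal/mol at M06-2X/6-311+G(d,p), 41.1 kcal/mol at PBE0-D3(BJ)/def2-SVP, 38.8 kcal/mol at ωB97X-D/def2-TZVP and 37.1 kcal/mol at ωB97M-V/def2-TZVP. Each of these can be set against the level of the geometries. For the first comparison, going from B3LYP-D3(BJ)/def2-SVP to M06-2X/6-311+G(d,p)//B3LYP-D3(BJ)/def2-SVP, in electronic energy in the gas phase, lowers the barrier, counted from the reactant at its lowest located minimum, by 4.7 kcal/mol. Among the range-separated functionals, going from B3LYP-D3(BJ)/def2-SVP to ωB97X-D/def2-TZVP//B3LYP-D3(BJ)/def2-SVP, in electronic energy in the gas phase, lowers the barrier, counted from the reactant at its lowest located minimum, by 3.2 kcal/mol. On the same small basis set, going from B3LYP-D3(BJ)/def2-SVP to PBE0-D3(BJ)/def2-SVP//B3LYP-D3(BJ)/def2-SVP, in electronic energy in the gas phase, moves the barrier, counted from the reactant at its lowest located minimum, by 1.0 kcal/mol, which counts as about the same.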